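`C[Si](C)(C)O[C:3]1=[CH:8][CH2:5]C[CH2:6]1`

Look at the left side and tell me what you find beside the reacting atoms: a trimethylsilyloxy group on C3, with C3 double-bonded to C8 in a five-membered carbon ring. Now take the whole step, with its labels: `C[Si](C)(C)O[C:3]1=[CH:8][CH2:5]C[CH2:6]1>>C[Si](C)(C)O[C:3]1=[CH:6]C[CH:5]=[CH:8]1.[H][H]`. The step drawn here, read from left to right, is a loss of dihydrogen from a five-membered ring (a 1,4-elimination across the ring).

What is each molecule, then? On the left you have one molecule, a silyl enol ether built on a cyclopentene ring. On the right you have two: a cyclopentadiene that bears the trimethylsilyloxy group on C3, and dihydrogen.

Which atoms give up hydrogen? C5 and C6 do. Each is a ring methylene carbon in the reactant, H5 sits on C5, and H6 sits on C6. C6 is bonded directly to C3, the carbon with the oxygen on it. C5 is bonded to C8, the other end of the double bond.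

Which bond is new? H5-H6 forms, and it is the one bond of the dihydrogen molecule. Which are gone? H5-C5 breaks and C6-H6 breaks, one at each methylene carbon, and C5 and C6 each end up with one hydrogen. And the ring? C8-C3 drops to a single bond, C5-C8 rises to a double bond, and C3-C6 rises to a double bond.

Throughout this class one molecule becomes two; both reaction energies are differences between the separate, relaxed molecules of the two sides, product side less reactant side; the level is B3LYP-D3(BJ)/def2-SVP in the gas phase, for geometries and harmonic frequencies too; each species counts as an ideal gas at 1 atm, 298.15 K. This step has an electronic reaction energy of 33.3 kcal/mol; in free energy it stands at 17.5 kcal/mol: a correction of -15.8 kcal/mol. The entropy term alone comes to -8.7 kcal/mol: two molecules move and turn freely where one did, and what was vibration is now free motion; zero-point energy and thermal enthalpy make up the other -7.1 kcal/mol of the correction. Leaving the class aside and counting all 8,144 computed steps in which one molecule becomes two, none larger than 24 non-hydrogen atoms, the middle one of the corrections is -15.1 kcal/mol; four in five stay between -17.1 kcal/mol and -13.3 kcal/mol; without a class to go by, the estimate is the electronic reaction energy less 15.1 kcal/mol, give or take 2.0 kcal/mol. That margin comes from the steps counted, most of which lose a small molecule, and does not hold for every class: many steps that split a molecule take off about 18 kcal/mol. Set apart as this class, 210 counted steps show a median correction of -14.7 kcal/mol, with -15.8 kcal/mol to -14.0 kcal/mol for four in five; this step's own correction lies at the lower end of that range. To estimate the reaction energy in free energy of a further step of this class, take 14.7 kcal/mol off its electronic reaction energy and allow 1.1 kcal/mol, that range's farthest reach from its median; a margin here is on the correction alone, not on the reaction energy's own accuracy. On this step, by the count of molecules alone, 33.3 kcal/mol less 15.1 kcal/mol gives 18.2 kcal/mol, 0.7 kcal/mol from the computed 17.5 kcal/mol: inside the count's margin of 2.0 kcal/mol. With the class known, 33.3 kcal/mol less 14.7 kcal/mol comes to 18.6 kcal/mol, which leaves 1.1 kcal/mol to the computed 17.5 kcal/mol, inside the class's margin of 1.1 kcal/mol; here the coarser rule comes nearer.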